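Trust only the drawing at first: `c1cc(/[CH:2]=[CH:5]/[CH2:8][B:3]2OCCO2)co1>>c1cc([C@H:2]([CH:5]=[CH2:8])[B:3]2OCCO2)co1`. On the left, C2 carries the furan ring and is joined by a double bond to C5. C5 is bonded to the methylene carbon C8, and C8 holds B3, the boron of a five-membered ring that also contains two oxygens and two carbons. On the right, B3 with its ring sits on C2, beside the furan ring, and C5 and C8 make up a terminal vinyl group. The furan ring and the boron ring appear unchanged on both sides. B3-C2 forms and B3-C8 breaks, while C8-C5 rises to a double bond and C5-C2 drops to a single bond. As drawn, from left to right, this step is a 1,3-borotropic shift of an allylboron compound.

What might one make of B3 from the drawing alone? The forecaster reasoned that the two ring oxygens would partly quench the empty orbital on B3. That should make the boron a weaker acceptor toward the alkene and raise the cost of a bridged arrangement spanning C2 and C8. The forecaster reasoned that the conjugation of the alkene with the furan ring would be lost on the way to the product. It concluded that the product would lie above the reactant and that the transition state would be late. The forecaster argued that the path would pass through a single transition state with no intermediate, so it would run in one stage. The forecaster judged that B3-C8 would change before B3-C2, since stretching that bond should let the boron swing across.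

Now for the checks. Throughout, unless something else is named, an energy here is an electronic energy at B3LYP-D3(BJ)/def2-SVP in the gas phase, and a barrier is counted from the minimum at the reactant end of the path. By bond order is meant the Wiberg bond order in the IAO basis, by charge the IAO charge.

Start with B3: how far from C2 does it stand, and how firmly does C8 hold it? At 1% of the stretch of the path in which the bonds change the electronic energy at B3LYP-D3(BJ)/def2-SVP in the gas phase is 17.2 kcal/mol above the minimum at the reactant end of the path, with B3-C2 at 2.52 Å (bond order 0.08), B3-C8 at 1.57 Å (0.92).

Next comes the saddle point itself. Where does the transition state lie? The transition state lies at 54% of the stretch of the path in which the bonds change. On the character of that point, the blind forecast that the transition state would be late does not hold: judged by how far the bond changes have come at the transition state, 54% on average (under 40% early, over 60% late), the transition state is central; the per cent of the stretch says where it lies on the way, which is another measure.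

Do B3-C8 and B3-C2 move in step, or does one run ahead? At the transition state, B3-C8 and B3-C2 are about equally far along. Each bond can also be checked alone: B3-C8 reaches half of its change at 51% of the stretch of the path in which the bonds change, and B3-C2 reaches half of its change at 51% of that stretch. The blind forecast that B3-C8 would change before B3-C2 along the path stays open: the calculation does not settle it. For the overall shape of the path, the forecast that the path would run in one stage holds: the path runs in one stage.

How high is the pass that B3 has to cross? The climb comes to a barrier of 41.5 kcal/mol in electronic energy above the minimum at the reactant end of the path at ωB97M-V/def2-TZVP//B3LYP-D3(BJ)/def2-SVP in the gas phase. Beside it stands a barrier of 43.1 kcal/mol in electronic energy above the minimum at the reactant end of the path at B3LYP-D3(BJ)/def2-SVP in the gas phase. The blind forecast of 31.0 kcal/mol for the barrier in electronic energy above the minimum at the reactant end of the path at B3LYP-D3(BJ)/def2-SVP in the gas phase was 12.1 kcal/mol too low.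

What remains of B3-C8 at the far end of the stretch, and how firmly does C2 hold B3? At 99% of the stretch of the path in which the bonds change the electronic energy at B3LYP-D3(BJ)/def2-SVP in the gas phase is 23.0 kcal/mol above the minimum at the reactant end of the path, with B3-C2 at 1.57 Å (bond order 0.88), B3-C8 at 2.54 Å (0.08). At 99% of that stretch the path is not yet at its end: the energy there lies 16.4 kcal/mol above the minimum at the product end of the path. The step has a reaction energy in electronic energy between the minima at the two ends of the path at B3LYP-D3(BJ)/def2-SVP in the gas phase that comes to 6.6 kcal/mol.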